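`O=[C:7]1[C@@H]2C[CH2:8][N:9]2[CH2:5]1`

The bonds C7-H8, C7-C5 and C8-H8 are the ones at stake in `O=[C:7]1[C@@H]2C[CH2:8][N:9]2[CH2:5]1>>O=[CH:7][C@@H]1C[CH:8]=[N+:9]1[CH2-:5]`: which of them are made, which are broken, and what barrier does the step carry? Its class: steps of two public data sets, computed anew, in which bonds between the same elements form, break and change their order in the same pattern.

The reactant is a bicyclic ketone with six ring atoms. Two four-membered rings share the bond between N9 and an unlabelled methine carbon, which is the stereocentre. One ring runs from N9 through C5 and C7 to the methine carbon; the other runs from N9 through C8 and an unlabelled methylene carbon to the methine carbon. N9 carries three carbons, C5, C8 and the methine carbon, and no formal charge. C5 is a methylene carbon between N9 and C7. C8 is also a methylene carbon, and H8 is one of its two hydrogens. C7 is the carbonyl carbon and bears no hydrogen.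

One bond forms and two break. C7-H8 forms, C7-C5 breaks and C8-H8 breaks, so H8 passes from C8 to C7 and the ring holding the carbonyl group opens. N9-C8 rises to a double bond, while C5-N9 is drawn single on both sides of the arrow. At the saddle point, H8, C7, C5, N9 and C8 form a ring of five atoms.

The product keeps the other four-membered ring. New in it are an aldehyde group, with C7 bearing the former H8 and standing on the methine carbon, and a ring double bond between N9 and C8, which now bears one hydrogen. N9 carries a formal positive charge, and C5, with two hydrogens and bound to N9 alone, carries a formal negative charge.

Both barriers are electronic energies in the gas phase, counted from the minimum at the reactant end of the path, on geometries from B3LYP-D3(BJ)/def2-SVP. 56.4 kcal/mol at B3LYP/def2-SVP, 56.5 kcal/mol at B3LYP-D3(BJ)/def2-SVP: this step's barrier moves by +0.1 kcal/mol between the two. Among the 79 steps of its class computed alike the median move is -0.2 kcal/mol; between -0.6 kcal/mol and +0.7 kcal/mol lie eight of ten: this step lies inside that span. A small median move, -0.2 kcal/mol: what counts on a next step of this class computed alike is the allowance, 0.9 kcal/mol around the barrier at B3LYP/def2-SVP with the median added: it held in eight of ten or more of these steps. On this step itself 56.4 kcal/mol with the median added gives 56.2 kcal/mol, 0.3 kcal/mol from the 56.5 kcal/mol at B3LYP-D3(BJ)/def2-SVP: within that allowance; with nothing added the two barriers lie 0.1 kcal/mol apart; this step is itself among the 79 steps counted.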